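The forecaster's first thought on seeing the structures would be a plain question: which end meets which? The step as drawn runs `Cl[C:4]#[N+:2][N-:6]c1ccccc1.CC(C)[C:3]#[CH:9]>>CC(C)[c:3]1[n:6](-c2ccccc2)[n:2][c:4](Cl)[cH:9]1`. The step drawn here, read from left to right, is a 1,3-dipolar cycloaddition of a nitrile imine to an alkyne. Partner A is `Cl[C:4]#[N+:2][N-:6]c1ccccc1`, which bears N2, C4 and N6, and partner B is `[CH:9]#[C:3]C(C)C`, which bears C3 and C9. C4 bears the chlorine and N6 the phenyl ring. C3 bears the isopropyl group and C9 a hydrogen. C4-C9 and N6-C3 are the two bonds that form, so C4, N2, N6, C3 and C9 end up in one five-membered ring.

The forecaster reasoned that the carbon end of the nitrile imine would bond more strongly than the nitrogen end. It expected the phenyl ring on N6 to make that end diffuse and to hold it back. On the alkyne, C9 should be the open end and should engage more tightly, while C3 would be shielded by the isopropyl group. The forecaster concluded that C4-C9 would be clearly shorter than N6-C3 at the transition state. Both distances should stay well beyond those of the finished ring bonds, and the transition state should therefore be early. The forecaster thought that a strongly exothermic ring closure would suit this early position. For the height of the barrier, the forecaster argued that the dipole would be reactive, with a small frontier-orbital gap toward the alkyne. Chlorine on C4 should lower the unoccupied level of the dipole and keep it reactive. The alkyne was thought to be unactivated but open at its reacting end. The forecaster inferred a figure for the barrier from these thoughts.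

What has to be known to test any of this? The distances at the saddle point come before everything else. The optimised structure has a C4-C9 distance of 2.34 Å at the transition state. The forecast of 2.15 Å for C4-C9 is 0.19 Å shorter than the calculated value. For the second new bond, the same structure has an N6-C3 distance of 2.67 Å. The forecast of 2.45 Å for N6-C3 is 0.22 Å shorter than the calculated value. What are these distances to be measured against? The finished ring has a C4-C9 distance of 1.42 Å at the product end of the path and an N6-C3 distance of 1.38 Å.

A distance alone leaves open how much bonding is present, so bond orders are needed. Charges are IAO charges and bond orders are Wiberg bond orders in the IAO basis, at B3LYP-D3(BJ)/def2-SVP. The saddle point carries a C4-C9 bond order of 0.20 at the transition state and an N6-C3 bond order of 0.12. What of the bonds already present? There the saddle point carries an N2-N6 bond order of 1.42, a C4-N2 bond order of 2.01 and a C9-C3 bond order of 2.68. How does the change run along the path? Along the path the bonds change in one stage, and along the path C4-C9 changes before N6-C3. How far have the new bonds come at the saddle point? C4-C9 stands at 15% of its change in bond order at the transition state, and N6-C3 stands at 9% of its change in bond order. On average the two forming bonds stand at 12% of their change in bond order. The blind forecast that the transition state would be early holds: this is an early transition state.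

Has charge passed between the partners by then? The calculation has a net charge of -0.02 e on partner A at the transition state and a net charge of 0.02 e on partner B at the transition state. Which pair of frontier orbitals stands closer? The gap from the HOMO of partner B to the LUMO of partner A at B3LYP-D3(BJ)/def2-SVP, 4.9 eV, is smaller than the gap from the HOMO of partner A to the LUMO of partner B at B3LYP-D3(BJ)/def2-SVP, 7.1 eV.

Only the energies remain to be asked about. Energies are given in enthalpy at ωB97M-V/def2-TZVP//B3LYP-D3(BJ)/def2-SVP in the gas phase and a barrier is counted from the separated molecules, unless something else is named. What does it cost to bring each partner into its shape at the saddle point? The electronic distortion energy of partner A at B3LYP-D3(BJ)/def2-SVP in the gas phase, 6.8 kcal/mol, is larger than that of partner B, 3.3 kcal/mol. Against that cost stands an electronic interaction energy of -10.3 kcal/mol between the two distorted partners at the transition state at B3LYP-D3(BJ)/def2-SVP in the gas phase. How much does the whole step release? The calculation puts it at a reaction energy of -111.4 kcal/mol at ωB97M-V/def2-TZVP//B3LYP-D3(BJ)/def2-SVP in the gas phase, in enthalpy, between the separate, relaxed molecules of the two sides. And how high is the climb to the saddle point? It comes out as a barrier of 4.5 kcal/mol at ωB97M-V/def2-TZVP//B3LYP-D3(BJ)/def2-SVP in the gas phase, in enthalpy, above the separated molecules. The blind forecast of 13.0 kcal/mol for the barrier in enthalpy above the separated molecules at ωB97M-V/def2-TZVP//B3LYP-D3(BJ)/def2-SVP in the gas phase lies 8.5 kcal/mol over the calculated value.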